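`C=CC[N:5]=[N+:6]=[N-:2].Fc1cc(F)cc([C:7]#[CH:4])c1`

Two bonds have to be made, N5-C7 and N2-C4, and the drawing has to be read with care: `C=CC[N:5]=[N+:6]=[N-:2].Fc1cc(F)cc([C:7]#[CH:4])c1>>C=CC[n:5]1[n:6][n:2][cH:4][c:7]1-c1cc(F)cc(F)c1`. The chain of three nitrogens, N5, N6 and N2, is joined to the allyl group at N5. That group reappears untouched in the product, its carbon-carbon double bond included. In the alkyne, C7 carries the difluorophenyl ring and C4 carries the terminal hydrogen, and both stay on those carbons. The drawing shows nothing leaving and no bond cut apart. N5-N6, N6-N2 and C7-C4 remain as bonds of the product, in a ring of five atoms: N5, N6, N2, C4 and C7.

As drawn, from left to right, this step is a 1,3-dipolar cycloaddition of an azide to an alkyne.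

What has to be known now? How high is the barrier to this ring closure? And what does that figure mean: which kind of energy, counted from which zero, with which method, in which medium? One saddle point can carry several figures, all correct, and a figure quoted alone answers none of these questions. So the terms come with the number: energies are given in electronic energy at ωB97M-V/def2-TZVP//B3LYP-D3(BJ)/def2-SVP in the gas phase and a barrier is counted from the separated molecules, unless something else is named. For this ring closure the calculation finds an 18.3 kcal/mol barrier at ωB97M-V/def2-TZVP//B3LYP-D3(BJ)/def2-SVP in the gas phase, in electronic energy, above the separated molecules.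

Does that figure belong to the saddle point alone, or also to the method that prices it? The test is to hold the structures still and exchange only the level. One set of structures, the saddle point and the minima on both sides as optimised at B3LYP-D3(BJ)/def2-SVP, gives a barrier in electronic energy above the separated molecules in the gas phase of 12.4 kcal/mol at B3LYP-D3(BJ)/def2-SVP, 20.1 kcal/mol at B3LYP/6-31G(d), 16.0 kcal/mol at ωB97X-D/def2-SVP, 20.2 kcal/mol at ωB97X-D/def2-TZVP and 18.3 kcal/mol at ωB97M-V/def2-TZVP.

How far does each figure stand from the level of the geometry itself? Take them one at a time. Set against B3LYP-D3(BJ)/def2-SVP, B3LYP/6-31G(d)//B3LYP-D3(BJ)/def2-SVP raises the barrier, counted from the separated molecules, by 7.7 kcal/mol; both barriers are in electronic energy in the gas phase. Then comes a different functional with the basis of the geometry's own level: set against B3LYP-D3(BJ)/def2-SVP, ωB97X-D/def2-SVP//B3LYP-D3(BJ)/def2-SVP raises the barrier, counted from the separated molecules, by 3.6 kcal/mol; both barriers are in electronic energy in the gas phase. Keep that functional and exchange the basis: set against B3LYP-D3(BJ)/def2-SVP, ωB97X-D/def2-TZVP//B3LYP-D3(BJ)/def2-SVP raises the barrier, counted from the separated molecules, by 7.8 kcal/mol; both barriers are in electronic energy in the gas phase.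

One question remains about the figure, and it concerns what surrounds the molecules. Two media, each under two continuum models, can stand in for the isolated pair. At B3LYP-D3(BJ)/def2-SVP, in electronic energy, a conductor-like polarizable continuum model of acetonitrile in place of the gas phase raises the barrier, counted from the separated molecules, by 1.9 kcal/mol. For the same medium under its other model, at B3LYP-D3(BJ)/def2-SVP, in electronic energy, the SMD (solvation model based on density) continuum model of acetonitrile in place of the gas phase moves the barrier, counted from the separated molecules, by 0.9 kcal/mol: the two values count as about the same. Turning to the second medium, at B3LYP-D3(BJ)/def2-SVP, in electronic energy, a conductor-like polarizable continuum model of toluene in place of the gas phase raises the barrier, counted from the separated molecules, by 1.1 kcal/mol. Under its other model, at B3LYP-D3(BJ)/def2-SVP, in electronic energy, the SMD (solvation model based on density) continuum model of toluene in place of the gas phase moves the barrier, counted from the separated molecules, by 0.3 kcal/mol: the two values count as about the same.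

Where does the step lead, once the ring is closed? The path shows a -67.3 kcal/mol reaction energy at B3LYP-D3(BJ)/def2-SVP in the gas phase, in electronic energy, between the minima at the two ends of the path. The step ends with a -69.7 kcal/mol reaction energy at ωB97M-V/def2-TZVP//B3LYP-D3(BJ)/def2-SVP in the gas phase, in electronic energy, between the minima at the two ends of the path.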